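What sits at the reacting atoms of `[CH3:5][OH:4].N#Cc1ccc([C:6](C2CC2)=[O:1])cc1>>[CH2:5]=[O:4].N#Cc1ccc([C@H:6](C2CC2)[OH:1])cc1`? The left side holds two molecules. One is methanol: its carbon C5 carries three hydrogens, H5 among them, and the hydroxyl oxygen O4, which carries H4. The other is a ketone. Its carbonyl carbon C6 is double-bonded to O1 and bears two groups: a cyclopropyl group, with its three-membered ring, and a benzene ring that holds a cyano group in the para position. Every species is drawn neutral, and no further molecule stands on either side.

As drawn, from left to right, this step is an uncatalysed transfer of two hydrogens from an alcohol to a carbonyl group.

Which bonds to hydrogen change? Two break and two form. H5 is bonded to C5 on the left and to C6 on the right: H5-C5 breaks and H5-C6 forms. H4 is bonded to O4 on the left and to O1 on the right: O4-H4 breaks and H4-O1 forms.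

What becomes of the two carbon-oxygen bonds? C5-O4 rises to a double bond, and C6-O1 drops to a single bond.

What is new in the products? Methanol has become formaldehyde, with two hydrogens on C5. The ketone has become a secondary alcohol: C6 now bears the former H5 and the hydroxyl group O1-H4, and it is a stereocentre, drawn in one configuration.

One level throughout, B3LYP-D3(BJ)/def2-SVP, gas phase, geometries and harmonic frequencies included; in this class two molecules meet at the saddle point; each barrier is taken from the separated molecules. No vibration is ever at rest; what all of them keep at absolute zero is the zero-point energy, and its change enters the barrier. The electronic barrier of this step, 25.0 kcal/mol, becomes 22.1 kcal/mol with zero-point energy: the correction amounts to -2.9 kcal/mol. Counted over 131 of the class's steps, the correction has a median of -2.4 kcal/mol; the middle four fifths reach from -2.9 kcal/mol to -2.0 kcal/mol; the step told here lies at the lower end of that range. With 2.4 kcal/mol taken off, the electronic barrier met the barrier with zero-point energy within 0.5 kcal/mol in at least four of five counted steps; the same serves for a further step of the class. The rule's answer for this step is 22.6 kcal/mol, the calculated barrier 22.1 kcal/mol; they part by 0.5 kcal/mol: inside the margin.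

How often such an estimate holds was counted on some computed cases of the class; for further cases it may hold less often.

On the same geometries the more reliable ωB97M-V/def2-TZVP gives this step an electronic barrier of 33.7 kcal/mol.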